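At the reactant end of the path lies a six-membered ring, `CC1=C(C(C)C)CO[S@@](=O)C1`, which with labels is `CC(C)[C:3]1=[C:8](C)[CH2:4][S@:5](=O)[O:7][CH2:2]1`. Its ring atoms run C2, C3, C8, C4, S5, O7 and back to C2. C3 carries the isopropyl group and C8 the methyl group, and these two carbons share the double bond of the ring. C2 and C4 are methylene carbons: C2 is bonded to O7 and C4 to S5. S5 is bonded to O7 in the ring and holds a second oxygen outside it.

The reaction as drawn is `CC(C)[C:3]1=[C:8](C)[CH2:4][S@:5](=O)[O:7][CH2:2]1>>CC(C)[C:3]([C:8](C)=[CH2:4])=[CH2:2].O=[S:5]=[O:7]`. As drawn, from left to right, this step is a retro-hetero-Diels-Alder loss of sulfur dioxide from a sultine to a diene. On the right stand the diene `[CH2:4]=[C:8](C)[C:3](=[CH2:2])C(C)C` and sulfur dioxide `O=S=O`. The diene has the isopropyl group on C3, the methyl group on C8 and a methylene end at each of C2 and C4.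

Reading the two sides against each other, C4-S5 breaks and C2-O7 breaks as well. C8-C3 drops to a single bond. C4-C8 rises to a double bond, C3-C2 rises to a double bond, and O7-S5 rises to a double bond in the sulfur dioxide, where S5 keeps the oxygen from outside the ring.

The drawing leaves the path itself open. To follow the path, unless something else is named, an energy here is an electronic energy at B3LYP-D3(BJ)/def2-SVP in the gas phase and a barrier is counted from the minimum at the reactant end of the path. Bond orders are Wiberg bond orders in the IAO basis. Do C2-O7 and C4-S5 change together, or one after the other? Along the path C2-O7 and C4-S5 change together. The path runs in one stage.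

At which point of the stretch is each of these two bonds half changed? C2-O7 is half changed at 36% of the stretch of the path in which the bonds change, and C4-S5 is half changed at 39% of that stretch.

Where does the transition state lie? The transition state comes at 40% of that stretch. Early or late is judged here by the bond orders: on average the two breaking bonds have come 55% of their way at the transition state (early under 40%, late over 60%), which makes it central; the place on the way, in per cent of the stretch, is a second measure. Its reacting atoms form a ring of six atoms, and its shape is exo.

How high is that transition state? The calculation finds a 19.3 kcal/mol barrier in electronic energy above the minimum at the reactant end of the path at B3LYP-D3(BJ)/def2-SVP in the gas phase. Beside it stands a 24.9 kcal/mol barrier in electronic energy above the minimum at the reactant end of the path at ωB97M-V/def2-TZVP//B3LYP-D3(BJ)/def2-SVP in the gas phase.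

The next atoms to look at are C4, S5, C2 and O7. At 51% of the stretch of the path in which the bonds change, the electronic energy at B3LYP-D3(BJ)/def2-SVP in the gas phase is 18.2 kcal/mol above the minimum at the reactant end of the path, with C4-S5 at 2.38 Å (bond order 0.31), C2-O7 at 2.13 Å (0.24).

C4-S5 and C2-O7 are again the bonds to read at the next point. At 99% of that stretch the energy is 10.5 kcal/mol, with C4-S5 at 2.76 Å (bond order 0.10), C2-O7 at 2.72 Å (0.04).

The path goes on beyond the point at 99% of that stretch: the energy there is still 2.6 kcal/mol above the minimum at the product end of the path. The step has a reaction energy of 7.9 kcal/mol in electronic energy between the minima at the two ends of the path at B3LYP-D3(BJ)/def2-SVP in the gas phase.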